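`Fc1ccc([CH2:3]/[CH:11]=[CH:4]\[CH:10]=[CH:1]/[CH:8]=[CH2:6])cc1>>Fc1ccc(/[CH:3]=[CH:11]/[CH:4]=[CH:10]\[CH:1]=[CH:8]/[CH3:6])cc1`

`FC(F)(F)O[CH2:3]/[CH:11]=[CH:4]\[CH:10]=[CH:1]/[CH:8]=[CH2:6]>>FC(F)(F)O/[CH:3]=[CH:11]/[CH:4]=[CH:10]\[CH:1]=[CH:8]/[CH3:6]`

The two reactions shown share their class: either one, taken from left to right as drawn, is a [1,7]-sigmatropic hydrogen shift.

The single change between the two structures is the group on C3: a 4-fluorophenyl ring in the 4-fluorophenyl member, joined through a ring carbon, and a trifluoromethoxy group in the trifluoromethoxy member, joined through its oxygen. On the left-hand side of each reaction stands an open chain of seven carbons, running C3, C11, C4, C10, C1, C8, C6, with three double bonds along it; C3 is a saturated carbon that holds H3 and the group, and C6 is a methylene end. On the right-hand side stands an isomer of it, again with three double bonds, in which C6 is a methyl end that holds the former H3 and C3 is a double-bonded carbon that holds the group. The bond H3-C6 forms and the bond H3-C3 breaks. C3-C11, C4-C10 and C1-C8 each rise to a double bond; C11-C4, C10-C1 and C8-C6 each drop to a single bond. In both members and on both sides, the changed group sits directly on C3, an atom whose bonds change, at the end of the chain opposite C6.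

The structures of reactants and products were optimised once, in the gas phase, and both media use them; right-hand side less left-hand side, taken between the reactant and the product, each at its lowest located minimum: that is either member's reaction energy; the level B3LYP-D3(BJ)/def2-SVP and electronic energy are common to the four reaction energies; lower means more negative or less positive, and a lower member is named only where the two differ by more than 1.0 kcal/mol.

In the gas phase, -7.8 kcal/mol is computed as the reaction energy of the 4-fluorophenyl member, -4.0 kcal/mol as that of the trifluoromethoxy member: the 4-fluorophenyl member is lower in reaction energy by 3.8 kcal/mol.

For the reaction energy in a conductor-like polarizable continuum model of toluene the calculation returns -7.9 kcal/mol for the 4-fluorophenyl member and -3.5 kcal/mol for the trifluoromethoxy member; the two differ by 4.4 kcal/mol, with the 4-fluorophenyl member the lower.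

The difference, the trifluoromethoxy member's reaction energy less the 4-fluorophenyl member's, is what a formal exchange would cost or give: the trifluoromethoxy member's reaction forwards together with the 4-fluorophenyl member's backwards.

As the medium changes, the 4-fluorophenyl member's reaction energy shifts by -0.1 kcal/mol, the trifluoromethoxy member's by +0.5 kcal/mol; the difference reads +3.8 kcal/mol in the gas phase and +4.4 kcal/mol in the conductor-like model of toluene and so changes by 0.6 kcal/mol.

From 63 reactions of this class 140 pairs were formed and counted: the median shift of a reaction energy is 0.1 kcal/mol in size, the median change of a difference 0.1 kcal/mol; eight in ten differences change by 0.3 kcal/mol or less; 90 pairs can be ranked in the gas phase, and in the conductor-like model of toluene the ranking is unchanged in 88, reversed in none and lost, as too close, in 2; this pair is part of that count.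

Given a further pair from this class, take the difference in the conductor-like model of toluene to be its value in the gas phase: within 0.3 kcal/mol of that value eight times out of ten; in 88 of the 90 ranked pairs the lower member stays the same; for a single reaction energy the median shift, 0.1 kcal/mol, is not above the 0.1 kcal/mol by which a difference changes; the accuracy of the continuum model is not what these counts test.

Held against that rule, this pair's difference changes by 0.6 kcal/mol, outside the rule's 0.3 kcal/mol; and the 4-fluorophenyl member keeps the lower reaction energy from the gas phase to the conductor-like model of toluene.

How often such an estimate holds was counted on some computed cases of the class; for further cases it may hold less often.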